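How much does the barrier of this step differ from one level of theory to another?

The ring of atoms in which the bonds change is the one at the saddle point of `COC(=O)C[N+:7](=[CH2:2])[O-:1].CCC[C:8]#[N:5]>>CCC[C:8]1=[N:5][CH2:2][N:7](CC(=O)OC)[O:1]1`: the reacting atoms O1, N7, C2, N5 and C8 form a ring of five atoms there. The step drawn here, read from left to right, is a 1,3-dipolar cycloaddition of a nitrone to a cyano group.

Read the left side of the drawing. In the one molecule, C2 is a methylene end, double-bonded to N7. N7 carries a formal positive charge and O1 a formal negative one, and N7 also bears the side chain with the ester group. In the other molecule, C8 carries a propyl chain and is triple-bonded to N5. Two bonds form: C2-N5 closes on one side of the ring and O1-C8 on the other. C2-N7 drops to a single bond, and N5-C8, drawn triple on the left, is drawn double on the right. N7 and O1 stay joined in the product as drawn.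

The saddle point and the minima on both sides were optimised at B3LYP-D3(BJ)/def2-SVP, and each further level is a single point on those same geometries. How large is the shift on leaving the level of the geometries, and how high is the barrier at each level? The level is B3LYP-D3(BJ)/def2-SVP in the gas phase, the energies are given in electronic energy and a barrier is counted from the separated molecules, unless something else is named.

Take the shifts one at a time, beginning with a change of basis set alone: from B3LYP-D3(BJ)/def2-SVP to B3LYP-D3(BJ)/6-31G(d)//B3LYP-D3(BJ)/def2-SVP the barrier, counted from the separated molecules, moves by 0.7 kcal/mol: the two values count as about the same; both barriers are in electronic energy in the gas phase. Now the functional changes and the basis set stays: from B3LYP-D3(BJ)/def2-SVP to PBE0-D3(BJ)/def2-SVP//B3LYP-D3(BJ)/def2-SVP the barrier, counted from the separated molecules, falls by 1.2 kcal/mol; both barriers are in electronic energy in the gas phase. With that same functional and the other basis set, from B3LYP-D3(BJ)/def2-SVP to PBE0-D3(BJ)/def2-TZVP//B3LYP-D3(BJ)/def2-SVP the barrier, counted from the separated molecules, rises by 3.6 kcal/mol; both barriers are in electronic energy in the gas phase. Two levels remain, and each has a functional of its own. For the one, from B3LYP-D3(BJ)/def2-SVP to M06-2X/def2-TZVP//B3LYP-D3(BJ)/def2-SVP the barrier, counted from the separated molecules, rises by 5.6 kcal/mol; both barriers are in electronic energy in the gas phase. For the other, from B3LYP-D3(BJ)/def2-SVP to ωB97X-D/def2-TZVP//B3LYP-D3(BJ)/def2-SVP the barrier, counted from the separated molecules, rises by 7.9 kcal/mol; both barriers are in electronic energy in the gas phase.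

Now the barriers themselves, in the same order of levels. The step starts from a 5.7 kcal/mol barrier at B3LYP-D3(BJ)/def2-SVP in the gas phase, in electronic energy, above the separated molecules, and beside it stands a 5.0 kcal/mol barrier at B3LYP-D3(BJ)/6-31G(d)//B3LYP-D3(BJ)/def2-SVP in the gas phase, in electronic energy, above the separated molecules. The next two levels give a 4.5 kcal/mol barrier at PBE0-D3(BJ)/def2-SVP//B3LYP-D3(BJ)/def2-SVP in the gas phase, in electronic energy, above the separated molecules and a 9.3 kcal/mol barrier at PBE0-D3(BJ)/def2-TZVP//B3LYP-D3(BJ)/def2-SVP in the gas phase, in electronic energy, above the separated molecules. The remaining two give an 11.3 kcal/mol barrier at M06-2X/def2-TZVP//B3LYP-D3(BJ)/def2-SVP in the gas phase, in electronic energy, above the separated molecules and a 13.6 kcal/mol barrier at ωB97X-D/def2-TZVP//B3LYP-D3(BJ)/def2-SVP in the gas phase, in electronic energy, above the separated molecules.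

What of the two ends of the step, taken in that order again? The product `CCCC1=NCN(CC(=O)OC)O1` comes with a reaction energy of -31.1 kcal/mol at B3LYP-D3(BJ)/def2-SVP in the gas phase, in electronic energy, between the separate, relaxed molecules of the two sides, and beside it stands a reaction energy of -32.1 kcal/mol at B3LYP-D3(BJ)/6-31G(d)//B3LYP-D3(BJ)/def2-SVP in the gas phase, in electronic energy, between the separate, relaxed molecules of the two sides. The next two levels give a reaction energy of -38.3 kcal/mol at PBE0-D3(BJ)/def2-SVP//B3LYP-D3(BJ)/def2-SVP in the gas phase, in electronic energy, between the separate, relaxed molecules of the two sides and a reaction energy of -31.7 kcal/mol at PBE0-D3(BJ)/def2-TZVP//B3LYP-D3(BJ)/def2-SVP in the gas phase, in electronic energy, between the separate, relaxed molecules of the two sides. The remaining two give a reaction energy of -29.2 kcal/mol at M06-2X/def2-TZVP//B3LYP-D3(BJ)/def2-SVP in the gas phase, in electronic energy, between the separate, relaxed molecules of the two sides and a reaction energy of -27.9 kcal/mol at ωB97X-D/def2-TZVP//B3LYP-D3(BJ)/def2-SVP in the gas phase, in electronic energy, between the separate, relaxed molecules of the two sides.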